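Exam question: for the step `CC[C:9]1(CC)[N:7]=[N:4][CH2:6][S:2]1>>CC[C-:9](CC)[S+:2]=[CH2:6].[N:7]#[N:4]`, which bonds change, in what order, where does the transition state lie and how high is the barrier?

C9 carries two ethyl groups and is bonded to S2 and N7. C6 is a methylene group with no substituent, bonded to S2 and N4. N4 and N7 are joined by a double bond, and the five atoms C9, N7, N4, C6 and S2 make up the ring. As drawn, C6-N4 and N7-C9 break. N4 and N7 leave as `N#N`, and C9, S2 and C6 remain as `C=[S+][C-](CC)CC`.

As drawn, from left to right, this step is a loss of dinitrogen from a 2,5-dihydro-1,3,4-thiadiazole to a reactive thiocarbonyl ylide, which goes on to a thiirane in the Barton-Kellogg olefination.

The forecaster reasoned that the substitution on C9 would weaken N7-C9. It reasoned that the ethyl groups and the sulfur lone pairs should support the tertiary centre left behind. The forecaster mistakenly argued that C6 would have no such help, though in fact C6 is bonded to the same sulfur and lacks only the ethyl groups. It expected N7-C9 to stretch first, with C6-N4 lagging. The forecaster pictured that asynchrony as one concerted stage with no intermediate. The forecaster reasoned that the gain of the triple bond should give a strong driving force. It argued that partial cleavage of a carbon-nitrogen bond would still cost a good deal, and it judged the transition state central. The forecaster assumed that these rings would lose nitrogen on mild warming, and it inferred the height of the barrier from that.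

The path is now followed from the reactant end. What follows is electronic energy at B3LYP-D3(BJ)/def2-SVP in the gas phase wherever nothing else is named, with each barrier counted from the minimum at the reactant end of the path. The bond orders are of Wiberg's kind, in the IAO basis. The atoms to look at are C6, N4, N7 and C9: 3% into the stretch of the path in which the bonds change, the electronic energy at B3LYP-D3(BJ)/def2-SVP in the gas phase stands at 7.7 kcal/mol above the minimum at the reactant end of the path; C6-N4 is 1.51 Å long (bond order 0.97), N7-C9 is 1.59 Å long (0.90).

Where does the transition state lie? The transition state comes at 42% of the stretch of the path in which the bonds change. On the position of the saddle point, the blind forecast that the transition state would be central holds: judged by how far the bond changes have come at the transition state, 55% on average (under 40% early, over 60% late), the transition state is central; the per cent of the stretch says where it lies on the way, which is another measure.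

Do C6-N4 and N7-C9 change one after the other? The blind forecast that N7-C9 would change before C6-N4 along the path does not hold: along the path N7-C9 and C6-N4 change together. N7-C9 and C6-N4 are about equally far along at the transition state. C6-N4 is half changed at 39% of the stretch of the path in which the bonds change, and N7-C9 is half changed at 38% of that stretch. The blind forecast that the path would run in one stage holds: the path runs in one stage.

How high is the barrier? The climb comes out as a barrier in electronic energy above the minimum at the reactant end of the path at ωB97M-V/def2-TZVP//B3LYP-D3(BJ)/def2-SVP in the gas phase that comes to 32.3 kcal/mol. Beside it stands a barrier in electronic energy above the minimum at the reactant end of the path at B3LYP-D3(BJ)/def2-SVP in the gas phase that comes to 29.3 kcal/mol. The blind forecast of 28.0 kcal/mol for the barrier in electronic energy above the minimum at the reactant end of the path at B3LYP-D3(BJ)/def2-SVP in the gas phase lies 1.3 kcal/mol under the calculated value and counts as a hit.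

The next point again concerns C6-N4 and N7-C9: 49% into the stretch of the path in which the bonds change, the electronic energy at B3LYP-D3(BJ)/def2-SVP in the gas phase stands at 28.8 kcal/mol above the minimum at the reactant end of the path; C6-N4 is 2.13 Å long (bond order 0.38), N7-C9 is 2.10 Å long (0.35). The point at 49% of that stretch is not the path's end: its energy stands 17.8 kcal/mol above the minimum at the product end of the path. The calculation gives a reaction energy of 11.0 kcal/mol in electronic energy between the minima at the two ends of the path at B3LYP-D3(BJ)/def2-SVP in the gas phase. B3LYP-D3(BJ)/def2-SVP puts this step's reaction energy too high: on the same geometries ωB97M-V/def2-TZVP gives +6.8 kcal/mol.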